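What stands at the reacting atoms of `O=[N+]([O-])c1ccc([C:7]([O:1][CH2:6][CH:3]=[CH2:9])=[S:4])cc1`? C7 is a thiocarbonyl carbon: it carries a double bond to S4, a single bond to O1, and a benzene ring with a nitro group para to C7. O1 carries the allyl chain. The methylene carbon C6 of that chain is joined to C3, and C3 bears one hydrogen and a double bond to the terminal methylene carbon C9. S4 bears nothing beyond its double bond to C7.

What is the step as drawn? With its atoms labelled, it is `O=[N+]([O-])c1ccc([C:7]([O:1][CH2:6][CH:3]=[CH2:9])=[S:4])cc1>>O=[N+]([O-])c1ccc([C:7](=[O:1])[S:4][CH2:9][CH:3]=[CH2:6])cc1`.

The step drawn here, read from left to right, is a concerted [3,3] rearrangement of an O-allylic thiono compound to the S-allylic thiolo compound.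

Which bonds to the allyl chain change? S4-C9 forms, and O1-C6 breaks.

What becomes of the two drawn double bonds? At the carbon that bears the benzene ring, C7-O1 rises to a double bond and S4-C7 drops to a single bond, which turns the thiocarbonyl group into a carbonyl group. In the chain, C6-C3 rises to a double bond and C3-C9 drops to a single bond.

How do the reacting atoms stand at the saddle point? O1, C6, C3, C9, S4 and C7 form a ring of six atoms there, and its shape is the boat.

What is new in `[CH2:6]=[CH:3][CH2:9][S:4][C:7](=[O:1])c1ccc([N+](=O)[O-])cc1`? S4 now bears the methylene carbon C9, and C6 is now the terminal methylene carbon of the alkene, with C3 as its inner carbon.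

Both barriers count from the reactant at its lowest located minimum, at B3LYP-D3(BJ)/def2-SVP, with geometries and harmonic frequencies of that level, as an ideal gas at 298.15 K and 1 atm; in this class one molecule passes through the saddle point. Zero-point energy, thermal enthalpy and entropy all change on the way up; the first two changes, and minus the temperature times the third, make the electronic barrier a free energy of activation. In free energy the barrier of this step reads 26.2 kcal/mol, in electronic energy 27.0 kcal/mol: they differ by the correction, -0.8 kcal/mol. 236 steps counted for the class: a median correction of -0.9 kcal/mol, four in five between -1.6 kcal/mol and -0.1 kcal/mol; this step's correction lies inside that range. To estimate a further step of this class, take 0.9 kcal/mol off its electronic barrier and expect to be within 0.8 kcal/mol, as for at least four in five counted steps. Here: 27.0 kcal/mol less 0.9 kcal/mol leaves 26.1 kcal/mol, against 26.2 kcal/mol computed: 0.1 kcal/mol apart, inside the margin.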